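The groups on and next to the reacting atoms can be read straight from the drawing: `COC(OC)[C@@H:4](C)[C:8](=O)[CH:2]=[N+:3]=[N-:7]>>COC(OC)[C@@H:4](C)[CH:2]=[C:8]=O.[N:3]#[N:7]`. As drawn, from left to right, this step is a Wolff rearrangement. On the left stands one molecule, a diazoketone. C8 is its carbonyl carbon, double-bonded to oxygen, and its two carbon neighbours are C4 and C2. C2 carries one hydrogen and the diazo group, in which N3 bears the formal positive charge and N7 the formal negative charge. C4 is a stereocentre with a hydrogen, a methyl group and an acetal carbon on it, and that acetal carbon carries two methoxy groups and a hydrogen. On the right stand two molecules. One is a ketene, in which C2 is bonded to C4 and to C8, and C8 is double-bonded to oxygen. The other is dinitrogen, made of N3 and N7 joined by a triple bond, with neither atom bonded to carbon. C4-C2 is the new bond on the product side. C4-C8 and C2-N3 are gone, and C4 passes from C8 to C2. C8-C2 rises to a double bond. Electronic energies in the gas phase are used throughout; by reaction energy is meant the difference between the separate, relaxed molecules of the two sides; the two levels differ in how the energy is computed, not in the structures: the geometries are those of B3LYP-D3(BJ)/def2-SVP. From B3LYP/def2-SVP to B3LYP-D3(BJ)/def2-SVP this step's reaction energy goes from -25.8 kcal/mol to -23.0 kcal/mol; that is a shift of +2.8 kcal/mol. Over 110 counted steps of this class, the median shift is +3.0 kcal/mol, with eight of ten between +2.1 kcal/mol and +3.8 kcal/mol; this step is among those counted and lies inside that span. With a further step of this class in hand, the class's rule gives that step's reaction energy at B3LYP-D3(BJ)/def2-SVP as the one at B3LYP/def2-SVP plus 3.0 kcal/mol; 0.9 kcal/mol is the margin, as far as that span reaches from the median; such a margin covers the move from one level to the other and says nothing of the error left at the second. This step by the rule: -25.8 kcal/mol plus 3.0 kcal/mol comes to -22.8 kcal/mol; the calculation at B3LYP-D3(BJ)/def2-SVP has -23.0 kcal/mol, a gap of 0.2 kcal/mol, inside the margin. This step's reaction energy is better taken from ωB97M-V/def2-TZVP, which on the same geometries gives -34.8 kcal/mol.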